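In `Br[C:8]([CH:5]=[CH2:9])=[CH2:7].COc1ccccc1[CH:2]=[O:1]>>COc1ccccc1[C@@H:2]1[CH2:7][C:8](Br)=[CH:5][CH2:9][O:1]1`, the bromine sits on C8, an inner carbon of the diene, and C8 also carries the methylene end C7. C5, the other inner carbon, carries the methylene end C9. The carbonyl carbon C2 bears the ortho-methoxyphenyl ring and a hydrogen, and its oxygen O1 bears nothing else. As drawn, from left to right, this step is a hetero-Diels-Alder reaction of a diene with a heterodienophile. C7-C2 forms and C9-O1 forms, so a six-membered ring closes in the product. C2-O1 drops to a single bond, C7-C8 and C5-C9 each drop to a single bond, and C8-C5 rises to a double bond.

From these structures the forecaster reasoned that the strength of the carbonyl pi bond would hold the step back. The diene would have to adopt its s-cis form, and the ortho methoxy group should make C2 somewhat less electrophilic. The forecaster expected each of these to weigh on the barrier. On the energy of reaction, the forecaster reasoned that trading two pi bonds for two sigma bonds would release energy, and that a carbonyl partner would release less than an all-carbon one. It thought that the lost conjugation between aryl ring and carbonyl would temper the gain further.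

The transition state is exo, and its reacting atoms form a ring of six atoms. Throughout, energies are given in electronic energy at ωB97M-V/def2-TZVP//B3LYP-D3(BJ)/def2-SVP in the gas phase and a barrier is counted from the separated molecules, unless something else is named. The calculation gives a barrier of 25.2 kcal/mol at ωB97M-V/def2-TZVP//B3LYP-D3(BJ)/def2-SVP in the gas phase, in electronic energy, above the separated molecules. The blind forecast of 29.0 kcal/mol for the barrier in electronic energy above the separated molecules at ωB97M-V/def2-TZVP//B3LYP-D3(BJ)/def2-SVP in the gas phase turned out 3.8 kcal/mol too high.

That figure is one kind of energy among several. Zero-point energy comes in next, with a barrier of 26.9 kcal/mol at ωB97M-V/def2-TZVP//B3LYP-D3(BJ)/def2-SVP in the gas phase, in electronic energy with zero-point energy, above the separated molecules. The enthalpy of activation is the heat taken up at constant pressure in going from the separated molecules to the transition state. For this quantity the saddle point has a barrier of 26.2 kcal/mol at ωB97M-V/def2-TZVP//B3LYP-D3(BJ)/def2-SVP in the gas phase, in enthalpy, above the separated molecules. The free energy comes next, first with harmonic modes, at a barrier of 40.3 kcal/mol at ωB97M-V/def2-TZVP//B3LYP-D3(BJ)/def2-SVP in the gas phase, in free energy (harmonic, 1 atm), above the separated molecules. Low modes after Grimme give a barrier of 41.5 kcal/mol at ωB97M-V/def2-TZVP//B3LYP-D3(BJ)/def2-SVP in the gas phase, in free energy (low modes after Grimme, 1 atm), above the separated molecules. A molar standard state brings a barrier of 38.4 kcal/mol at ωB97M-V/def2-TZVP//B3LYP-D3(BJ)/def2-SVP in the gas phase, in free energy (harmonic, 1 M), above the separated molecules. The Grimme treatment in that state brings a barrier of 39.6 kcal/mol at ωB97M-V/def2-TZVP//B3LYP-D3(BJ)/def2-SVP in the gas phase, in free energy (low modes after Grimme, 1 M), above the separated molecules.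

The same geometries can also be taken to other levels. Keeping the structures of the saddle point and of the minima on both sides as B3LYP-D3(BJ)/def2-SVP gave them, the barrier in electronic energy above the separated molecules in the gas phase is 19.9 kcal/mol at B3LYP-D3(BJ)/def2-SVP, 18.9 kcal/mol at B3LYP-D3(BJ)/6-31G(d), 23.8 kcal/mol at ωB97X-D/def2-SVP and 25.2 kcal/mol at ωB97M-V/def2-TZVP. The first pairing changes the functional: set against B3LYP-D3(BJ)/def2-SVP, ωB97X-D/def2-SVP//B3LYP-D3(BJ)/def2-SVP raises the barrier, counted from the separated molecules, by 3.9 kcal/mol; both barriers are in electronic energy in the gas phase. The second pairing changes the basis set: set against B3LYP-D3(BJ)/def2-SVP, B3LYP-D3(BJ)/6-31G(d)//B3LYP-D3(BJ)/def2-SVP moves the barrier, counted from the separated molecules, by 1.0 kcal/mol: the two values count as about the same; both barriers are in electronic energy in the gas phase.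

Solvent models come last, two for each of the two solvents. For the first solvent, going from the gas phase to a conductor-like polarizable continuum model of acetonitrile at B3LYP-D3(BJ)/def2-SVP, in electronic energy, raises the barrier, counted from the separated molecules, by 1.8 kcal/mol, and going from the gas phase to the SMD (solvation model based on density) continuum model of acetonitrile at B3LYP-D3(BJ)/def2-SVP, in electronic energy, moves the barrier, counted from the separated molecules, by 0.8 kcal/mol: the two values count as about the same. For the second, going from the gas phase to a conductor-like polarizable continuum model of toluene at B3LYP-D3(BJ)/def2-SVP, in electronic energy, moves the barrier, counted from the separated molecules, by 0.9 kcal/mol: the two values count as about the same, and going from the gas phase to the SMD (solvation model based on density) continuum model of toluene at B3LYP-D3(BJ)/def2-SVP, in electronic energy, moves the barrier, counted from the separated molecules, by 0.7 kcal/mol: the two values count as about the same.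

What remains is where the step leads. The step delivers a -24.2 kcal/mol reaction energy at ωB97M-V/def2-TZVP//B3LYP-D3(BJ)/def2-SVP in the gas phase, in electronic energy, between the minima at the two ends of the path. It also shows a -21.2 kcal/mol reaction energy at B3LYP-D3(BJ)/def2-SVP in the gas phase, in electronic energy, between the minima at the two ends of the path. It has a -26.8 kcal/mol reaction energy at ωB97M-V/def2-TZVP//B3LYP-D3(BJ)/def2-SVP in the gas phase, in electronic energy, between the separate, relaxed molecules of the two sides. The blind forecast of -19.0 kcal/mol for the reaction energy in electronic energy between the separate, relaxed molecules of the two sides at ωB97M-V/def2-TZVP//B3LYP-D3(BJ)/def2-SVP in the gas phase turned out 7.8 kcal/mol too high.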